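Two groups stand out in this drawing, a ketone carbonyl and a primary amino group, both on one open carbon chain: `CC(C[CH:5](C)N)[C:9](C)=[O:1]>>CC1C[C:5](C)(N)[C:9]1(C)[OH:1]`. A carbon-carbon bond forms, a hydrogen-oxygen bond forms, a carbon-hydrogen bond breaks and a carbon-oxygen double bond becomes a single bond: this pattern the step shares with the other members of its class, steps that start from one molecule, all from two public data sets, all recomputed at one level. Membership goes by the changing bonds and by which of them share an atom, not by what else the molecule bears; the largest member has 10 non-hydrogen atoms.

The reactant, `C[C:9](=[O:1])C(C)C[CH:5](C)N`, is an open-chain amino ketone. Its carbonyl carbon, C9, is double-bonded to O1 and also carries a methyl group and a branched chain carbon, which bears a methyl group of its own. That branched carbon is joined to a methylene carbon, and the methylene carbon is joined to C5. Two carbons therefore lie between C9 and C5 along the chain. C5 bears the amino group, a methyl group and the hydrogen H5, and it is the carbon next to the methylene that reacts. The oxygen O1 is the only oxygen in the molecule, and it is the atom that receives H5.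

Four bonds change in this one step. The C5-H5 bond breaks and the O1-H5 bond forms. The C5-C9 bond forms, and C9-O1 drops to a single bond. At the saddle point, C5, H5, O1 and C9 make up a ring of four atoms.

The product, `CC1C[C:5](C)(N)[C:9]1(C)[OH:1]`, has a new four-membered carbon ring, closed by the new bond between C5 and C9. C5 now bears the amino group and a methyl group, and C9 bears a hydroxyl group and a methyl group.

In this class one molecule passes through the saddle point; level, geometries and harmonic frequencies: B3LYP-D3(BJ)/def2-SVP; an ideal gas, 298.15 K, 1 atm; barriers count from the minimum at the reactant end of the path. To the electronic barrier are added the changes in zero-point energy and thermal enthalpy and the entropy term, which is minus the temperature times the change in entropy. -2.9 kcal/mol: that is the correction of this step, whose barrier is 85.1 kcal/mol in electronic energy and 82.2 kcal/mol in free energy. -2.3 kcal/mol is the median correction over 96 of the class's steps, and -3.3 kcal/mol to -1.1 kcal/mol holds four in five of them; the step told here lies inside that range. The rule to carry over: electronic barrier less 2.3 kcal/mol gives the barrier in free energy, within 1.2 kcal/mol for at least four in five counted steps. The rule's answer for this step is 82.8 kcal/mol, the calculated barrier 82.2 kcal/mol; they part by 0.6 kcal/mol: inside the margin.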